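`CO[C:2]1=[CH:3][CH:1]=[CH:6]C1.C[C:8]#[C:9]C#N`

How high is the barrier of this step, and how far does that number differ from one level of theory to another?

Start with the ring of atoms in which the bonds change: C2, C3, C1, C6, C8 and C9, in the reaction `CO[C:2]1=[CH:3][CH:1]=[CH:6]C1.C[C:8]#[C:9]C#N>>CO[C@@:2]12C[C@@H:6]([CH:1]=[CH:3]1)[C:8](C)=[C:9]2C#N`. At the saddle point these reacting atoms form a ring of six atoms. As drawn, from left to right, this step is a Diels-Alder reaction with an alkyne as the dienophile.

Now read the drawing from the left. The five-membered ring carries the methoxy group on C2, and its two double bonds are C2-C3 and C1-C6. The partner carries a methyl group on C8 and the cyano group on C9. Two bonds form, C2-C9 and C6-C8. C2-C3 and C1-C6 each drop to a single bond, and C3-C1 rises to a double bond. C9-C8 drops to a double bond. The methylene carbon of the old ring stays between C2 and C6 and becomes the bridge of the product.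

The saddle point and the minima on both sides were optimised at B3LYP-D3(BJ)/def2-SVP. Every other level here is a single point on those structures. So what does each level give for the barrier, and what for the reaction energy? And how far does each single point stand from the level of the optimisation?

What follows is electronic energy at B3LYP-D3(BJ)/def2-SVP in the gas phase, with each barrier counted from the separated molecules, wherever nothing else is named. The calculation first arrives at a barrier of 9.7 kcal/mol at B3LYP-D3(BJ)/def2-SVP in the gas phase, in electronic energy, above the separated molecules. The first single point gives a barrier of 14.8 kcal/mol at M06-2X/6-311+G(d,p)//B3LYP-D3(BJ)/def2-SVP in the gas phase, in electronic energy, above the separated molecules. The second gives a barrier of 7.6 kcal/mol at PBE0-D3(BJ)/def2-SVP//B3LYP-D3(BJ)/def2-SVP in the gas phase, in electronic energy, above the separated molecules. The third gives a barrier of 17.3 kcal/mol at ωB97X-D/def2-TZVP//B3LYP-D3(BJ)/def2-SVP in the gas phase, in electronic energy, above the separated molecules.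

Now the other end of the path, taken in the same order. The optimised structures yield a -31.5 kcal/mol reaction energy at B3LYP-D3(BJ)/def2-SVP in the gas phase, in electronic energy, between the separate, relaxed molecules of the two sides. The first single point yields a -32.1 kcal/mol reaction energy at M06-2X/6-311+G(d,p)//B3LYP-D3(BJ)/def2-SVP in the gas phase, in electronic energy, between the separate, relaxed molecules of the two sides. The second yields a -41.2 kcal/mol reaction energy at PBE0-D3(BJ)/def2-SVP//B3LYP-D3(BJ)/def2-SVP in the gas phase, in electronic energy, between the separate, relaxed molecules of the two sides. The third yields a -32.4 kcal/mol reaction energy at ωB97X-D/def2-TZVP//B3LYP-D3(BJ)/def2-SVP in the gas phase, in electronic energy, between the separate, relaxed molecules of the two sides.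

That leaves the barrier shifts, level by level. With B3LYP-D3(BJ)/def2-SVP as the reference, M06-2X/6-311+G(d,p)//B3LYP-D3(BJ)/def2-SVP gives a barrier, counted from the separated molecules, that is 5.1 kcal/mol higher, in electronic energy in the gas phase. For the second single point, with B3LYP-D3(BJ)/def2-SVP as the reference, PBE0-D3(BJ)/def2-SVP//B3LYP-D3(BJ)/def2-SVP gives a barrier, counted from the separated molecules, that is 2.1 kcal/mol lower, in electronic energy in the gas phase. For the third, with B3LYP-D3(BJ)/def2-SVP as the reference, ωB97X-D/def2-TZVP//B3LYP-D3(BJ)/def2-SVP gives a barrier, counted from the separated molecules, that is 7.6 kcal/mol higher, in electronic energy in the gas phase.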